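Student: If I swap the hydrogen on the carbonyl carbon for a vinyl group, what does that do to the barrier of this fragmentation?

Tutor: Let us read the drawings before anything else. The hydrogen member is `C[C:3](N)([CH:9]=O)[CH3:7]`, and its whole step is `C[C:3](N)([CH:9]=O)[CH3:7]>>C[C:3](N)=[CH2:7].O=[CH2:9]`. C3 is a quaternary carbon that bears a methyl group, an amino group, the methyl carbon C7 with H7 on it, and the carbonyl carbon C9. Between reactant and products C3-C9 breaks, C7-H7 breaks and C9-H7 forms. C3-C7 rises to a double bond. At the saddle point the reacting atoms form a ring of four atoms. The vinyl member is `C=C[C:9](=O)[C:3](C)(N)[CH3:7]`, and it gives the same enamine, `C=C(C)N`, beside `C=C[CH:9]=O`. The group that varies sits directly on C9, an atom that receives one bond and gives up another.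

From the structures alone, a forecaster expected the whole difference to rest on that group. The forecaster reasoned that the aldehyde carbon would be an exposed and electron-poor place for the hydrogen to land. It thought that conjugation would be kept on both sides of the vinyl member and should matter little to the energy balance. The forecaster argued that the vinyl group would feed electron density into the carbonyl carbon and would take up room beside the quaternary carbon. It also reasoned that the vinyl group could spread out any radical character at the carbonyl carbon as a partial counterweight. The forecaster concluded that the hydrogen member would have the lower barrier.

For the conventions, energies are given in electronic energy at B3LYP-D3/TZVP in the gas phase, unless something else is named, and a barrier is counted from the reactant as the data set optimised it on its own. The energies are the RGD1 data set's own, at B3LYP-D3/TZVP; the set assigned each saddle point to its reaction with a trained classifier and reports no path followed from any of them at a DFT level; bond orders and charges are ours, at B3LYP-D3(BJ)/def2-SVP on the data set's geometries. On which member comes out below: the blind forecast that the hydrogen member would have the lower barrier holds: the barrier in electronic energy at B3LYP-D3/TZVP in the gas phase (above the reactant as the data set optimised it on its own) for the hydrogen member, 74.2 kcal/mol, is lower than that for the vinyl member, 79.5 kcal/mol. In the calculation, the barrier in electronic energy at B3LYP-D3/TZVP in the gas phase (above the reactant as the data set optimised it on its own) of the vinyl member lies 5.3 kcal/mol above that of the hydrogen member. As for the size of that gap, the blind forecast of 2.0 kcal/mol for the gap by which the hydrogen member would lie below the other, both barriers taken in electronic energy at B3LYP-D3/TZVP in the gas phase (above the reactant as the data set optimised it on its own), came out 3.3 kcal/mol too small.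

Now the two saddle points. A word on definitions: bond orders are Wiberg bond orders in the IAO basis and charges are IAO charges, at B3LYP-D3(BJ)/def2-SVP on the data set's geometries. The varied group stands on C9. The bond to ask about next is C3-C9: the share of its change in bond order that C3-C9 has made at the transition state of the vinyl member, 44%, is larger than that at the transition state of the hydrogen member, 37%. For the new bond at the same carbon, the share of its change in bond order that C9-H7 has made at the transition state of the hydrogen member, 63%, is larger than that at the transition state of the vinyl member, 57%. For the bond that gives up the hydrogen, the share of its change in bond order that C7-H7 has made at the transition state of the hydrogen member, 71%, is larger than that at the transition state of the vinyl member, 65%. Within each member, C7-H7 is further along than C3-C9 at the transition state of the hydrogen member, and C7-H7 is further along than C3-C9 at the transition state of the vinyl member. The optimised structure of the hydrogen member adds one point: at the transition state of the hydrogen member, C3-C9 is less advanced than C9-H7. On position, the transition state is central in both members.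

Turning to the charges, the charge on C9 at the transition state of the vinyl member, 0.23 e, is more positive than that at the transition state of the hydrogen member, 0.10 e. Elsewhere in the ring, the two members are about the same in the charge on H7, the charge on C7 and the charge on C3, all at the transition state. On the product side, the reaction energy in electronic energy at B3LYP-D3/TZVP in the gas phase (between the molecules of the two sides, each as the data set optimised it on its own) for the hydrogen member, 23.8 kcal/mol, is higher than that for the vinyl member, 19.4 kcal/mol. At this level, the two lie further apart than the forecaster's guess of little effect on the energy balance suggested.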